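In `CC[N:7]=[N+:2]=[N-:9].C[C:8]#[C:6]c1cccnc1>>CC[n:7]1[n:2][n:9][c:6](-c2cccnc2)[c:8]1C` the bonds to be made are N7-C8 and N9-C6. The step drawn here, read from left to right, is a 1,3-dipolar cycloaddition of an azide to an alkyne. The azide is ethyl azide, a chain of three nitrogens with the ethyl group on N7, a formal positive charge on N2 and a formal negative charge on N9. N7-N2 and N2-N9 are both drawn as double bonds. The alkyne has its triple bond between C8 and C6. C8 carries a methyl group, and C6 carries a pyridine ring, attached through a ring carbon two bonds away from the ring nitrogen. The product is a triazole, a five-membered ring with no formal charges, in which N7-N2, N2-N9 and C8-C6 are all ring bonds. As drawn, the ethyl-bearing N7 bonds to the methyl-bearing C8, which puts those two groups on neighbouring ring atoms. The pyridine-bearing C6 bonds to N9, which carries no group, and N2 stands between N7 and N9, also with no group. A solvent model enters by single points alone, on the geometries optimised in the gas phase; every barrier here is an electronic energy at B3LYP-D3(BJ)/def2-SVP; a barrier is counted from the separated molecules. For this step a barrier of 15.4 kcal/mol in the gas phase stands beside one of 16.3 kcal/mol in a conductor-like polarizable continuum model of toluene: the change of medium shifts the barrier by +0.9 kcal/mol. Among the steps counted for the class, 486 in all, this change of medium moves the barrier by +1.1 kcal/mol in the median; +0.6 kcal/mol to +1.7 kcal/mol covers eight of ten steps; this step is one of the counted; it lies within that span. Turning to a further step of this class, add 1.1 kcal/mol to its barrier in the gas phase to estimate the one in the conductor-like model of toluene, plus or minus 0.6 kcal/mol, the farthest that the span runs from its median; such a margin leaves the continuum model's own error aside; with 0.6 kcal/mol of margin on 1.1 kcal/mol, eight cases of ten share the sign of the shift, while its size runs from +0.6 kcal/mol to +1.7 kcal/mol. This step's barrier by the rule is 15.4 kcal/mol plus 1.1 kcal/mol, which is 16.5 kcal/mol; in the conductor-like model of toluene the calculation finds 16.3 kcal/mol, a distance of 0.2 kcal/mol, inside the margin; the barrier in the gas phase, left as it is, lies 0.9 kcal/mol from the value computed in the conductor-like model of toluene.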